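The reactant side holds two open-chain molecules: an azide whose substituted nitrogen carries a cyanomethyl group, and an allyl methyl ether with a terminal carbon-carbon double bond.

`N#CC[N:5]=[N+:7]=[N-:3].COC[CH:8]=[CH2:9]>>COC[C@H:8]1[N:5](CC#N)[N:7]=[N:3][CH2:9]1`

In the product the three azide nitrogens and the two alkene carbons make up one ring of five atoms, closed by two new single bonds, N5-C8 and N3-C9. No bond breaks outright. In the calculation, where the path begins, the two partners lie side by side in one complex.

The Wiberg bond orders (IAO basis, at B3LYP-D3(BJ)/def2-SVP) of the bonds that change, each at the reactant end of the path, at the transition state and at the product end: N5-C8 0.00, 0.29, 0.96; N3-C9 0.00, 0.36, 1.00; N5-N7 1.51, 1.41, 1.14; C8-C9 1.97, 1.57, 0.99; N7-N3 2.33, 2.11, 1.83.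

A synchronicity of 1 would mean that the bonds that form or break (N5-C8 and N3-C9) have all gone through the same share of their change in bond order at the transition state; it is 0.92, and the bonds that only change their order are not counted in it.

N3-C9 joins the terminal azide nitrogen to the unsubstituted methylene end of the alkene, and in the mode that belongs to the single imaginary frequency of 372i cm-1 at the transition state, N3-C9 has the largest share of the stretching of the two forming bonds: 61%.

Atom by atom, the IAO charge, at B3LYP-D3(BJ)/def2-SVP, in e at the reactant end of the path, the transition state, the product end: N5 -0.29, -0.22, -0.11; N7 0.33, 0.18, -0.03; N3 -0.16, -0.14, -0.18; C8 -0.13, -0.08, -0.04; C9 -0.28, -0.30, -0.18.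

N7 is the central azide nitrogen, drawn with the formal positive charge between N5 and N3; the largest shift toward negative charge among the labelled atoms on the way to the transition state is N7's: 0.15 e.

The larger part of the shift in charge on the labelled atoms takes place after the transition state.

In the drawn product N7 is neutral, bonded singly to the ring nitrogen that carries the cyanomethyl group and doubly to the nitrogen next to the ring methylene group.

The Wiberg orders of an atom's own changing bonds, summed at the reactant end of the path, then at the transition state, then at the product end: N7 (N5-N7 and N7-N3): 3.84, 3.52, 2.97, with a value at the transition state that is neither its lowest nor its highest by as much as 0.10.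

For the closure of the ring between the azide and the alkene, the computed climb is a 13.7 kcal/mol barrier in electronic energy above the separated molecules at ωB97M-V/def2-TZVP//B3LYP-D3(BJ)/def2-SVP in the gas phase.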